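`COC(=O)C[N:8]=[N+:3]=[N-:9].C[C:6](C)=[CH2:1]>>COC(=O)C[N:8]1[N:3]=[N:9][C:6](C)(C)[CH2:1]1`

`COC(=O)C[N:8]=[N+:3]=[N-:9].C[C:6]([N+](=O)[O-])=[CH2:1]>>COC(=O)C[N:8]1[N:3]=[N:9][C@@:6](C)([N+](=O)[O-])[CH2:1]1`

The two reactions drawn here belong to one class: read from left to right, each is a 1,3-dipolar cycloaddition of an azide to an alkene.

One group separates the two reactions: C6 of the alkene carries a methyl group in the methyl member and a nitro group in the nitro member, and every other atom of the drawings is the same. This group sits directly on C6, an atom that gains a bond in the reaction. The azide is methyl azidoacetate in both members: a chain of three nitrogens, N8, N3 and N9, with N8 attached to the methylene carbon next to the ester group. N3 carries a formal positive charge and N9 a formal negative charge. The alkene has a double bond between C6 and C1, a methylene end, and C6 also bears a further methyl group in both members. Two bonds form: N8-C1 joins the substituted end of the azide to the methylene end of the alkene, and N9-C6 joins the terminal nitrogen to the substituted alkene carbon. N8-N3 drops to a single bond, and C1-C6 drops to a single bond. Each product contains a five-membered ring of N8, N3, N9, C6 and C1, with a double bond between N3 and N9. In the methyl member's product C6 bears two methyl groups; in the nitro member's product C6 bears one methyl group and the nitro group, and is a stereocentre, drawn as one enantiomer.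

Two barriers that lie 1.0 kcal/mol or less apart count as too close to call; both levels use one set of geometries, optimised at B3LYP-D3(BJ)/def2-SVP; the barriers are given in electronic energy, in the gas phase; a barrier means, for both members, the height above the separated molecules. At B3LYP/def2-SVP the calculation gives 22.1 kcal/mol for the methyl member and 16.7 kcal/mol for the nitro member; the nitro member's is the lower by 5.4 kcal/mol. The methyl member's barrier stands at 14.2 kcal/mol and the nitro member's at 7.9 kcal/mol at B3LYP-D3(BJ)/def2-SVP, a gap of 6.3 kcal/mol with the nitro member as the lower. Going from B3LYP/def2-SVP to B3LYP-D3(BJ)/def2-SVP, the barrier of the methyl member moves by -7.9 kcal/mol, that of the nitro member by -8.8 kcal/mol; with its sign, as the nitro member's barrier less the methyl member's, the gap reads -5.4 kcal/mol and then -6.3 kcal/mol: a move of 0.9 kcal/mol. For the 648 pairs counted in this class, which 640 reactions make up, a gap moves by 0.6 kcal/mol in the median where a barrier moves by 7.5 kcal/mol (sizes alone), and by 1.2 kcal/mol or less in eight pairs of ten; counted over the 355 pairs whose gap is called at B3LYP/def2-SVP: the same order at B3LYP-D3(BJ)/def2-SVP in 294, the other order in 1, too close to call in 60; the count takes in this pair too. For a further pair of this class, the gap at B3LYP/def2-SVP stands for the gap at B3LYP-D3(BJ)/def2-SVP, give or take 1.2 kcal/mol in eight cases of ten; the barriers themselves move at least twice as far: 7.5 kcal/mol in the median against 0.6 kcal/mol; the 1.2 kcal/mol comes from the spread of the gaps' moves and says nothing of the error of either level. For this pair the gap's move is 0.9 kcal/mol: within the 1.2 kcal/mol that covers eight cases of ten; the pair's order holds: the nitro member has the lower barrier at B3LYP/def2-SVP and at B3LYP-D3(BJ)/def2-SVP.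

How often such an estimate holds was counted on some computed cases of the class; for further cases it may hold less often.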